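The reactant `c1ccc(C/[CH:5]=[CH:1]/[O:4][CH2:2][CH:6]=[CH2:3])cc1` is an ether in which O4 links two unsaturated arms. On one side O4 is bonded to C1, which is doubly bonded to C5, and C5 bears a benzyl group. On the other side O4 is bonded to the methylene C2, which leads through C6 to the terminal methylene C3. Apart from the benzyl group on C5, none of the reacting atoms carries any other group than hydrogen.

What has to happen to reach the aldehyde `c1ccc(C[C@@H:5]([CH2:3][CH:6]=[CH2:2])[CH:1]=[O:4])cc1`? C5-C3 forms and O4-C2 breaks. C1-O4 rises to a double bond, C2-C6 rises to a double bond, C5-C1 drops to a single bond and C6-C3 drops to a single bond. In the product C5 holds four different partners and is a stereocentre. The reacting atoms close a ring of six atoms at the transition state, in the chair shape.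

What would one expect from the structures alone? The forecaster reasoned that a shift of this kind in an aliphatic ether would have a moderate barrier. It thought that the benzyl group on C5 would act as a plain alkyl substituent and would move the barrier only slightly. The forecaster judged that no substituent could support a separation of charge, so the path should be one smooth stage with no intermediate. The forecaster pictured a somewhat dissociative transition state, so the cleavage of O4-C2 was expected to be the earlier event along the path. The forecaster argued that energy would be released and that the top would be reached with the new bond still long, so the transition state was expected to be early.

Two conventions are needed for the walk along the path. For the energies, the level is B3LYP-D3(BJ)/def2-SVP in the gas phase and the energies are given in electronic energy, unless something else is named; a barrier is counted from the minimum at the reactant end of the path. For the bonds, by bond order is meant the Wiberg bond order in the IAO basis.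

Where do C5 and C3 stand on the way up, and what remains between O4 and C2? In the calculation, 26% into the stretch of the path in which the bonds change, the electronic energy at B3LYP-D3(BJ)/def2-SVP in the gas phase stands at 22.3 kcal/mol above the minimum at the reactant end of the path; C5-C3 is 2.49 Å long (bond order 0.16), O4-C2 is 1.77 Å long (0.63).

How high is the top? The computed path passes over a barrier in electronic energy above the minimum at the reactant end of the path at B3LYP-D3(BJ)/def2-SVP in the gas phase that comes to 25.0 kcal/mol. On the same geometries the second method yields a barrier in electronic energy above the minimum at the reactant end of the path at ωB97M-V/def2-TZVP//B3LYP-D3(BJ)/def2-SVP in the gas phase that comes to 30.4 kcal/mol. On the height, the blind forecast of 31.0 kcal/mol for the barrier in electronic energy above the minimum at the reactant end of the path at B3LYP-D3(BJ)/def2-SVP in the gas phase came out 6.0 kcal/mol too high.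

Where on the path does this top lie? The transition state lies at 40% of the stretch of the path in which the bonds change. The blind forecast that the transition state would be early does not hold: judged by how far the bond changes have come, the transition state is central.

Beyond the top the same two distances are the thing to watch, along with the energy. On the product side, 77% into the stretch of the path in which the bonds change, the electronic energy at B3LYP-D3(BJ)/def2-SVP in the gas phase stands at 10.8 kcal/mol above the minimum at the reactant end of the path; C5-C3 is 1.93 Å long (bond order 0.75), O4-C2 is 2.31 Å long (0.09).

Do the two bonds change one after the other? As to the sequence, the blind forecast that O4-C2 would change before C5-C3 along the path has the numbers leaning in its favour: they put O4-C2 ahead, though not by enough on every measure for a firm call.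

Does anything interrupt the way from ether to aldehyde? Regarding the profile as a whole, the forecast that the path would run in one stage holds: the path runs in one stage.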